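Start with the ring of five atoms in which the bonds change, and look at the step that closes it: `Br[C:5]#[N+:8][O-:9].c1cc([C:7]2=[CH:1]CCC2)co1>>Br[C:5]1=[N:8][O:9][C@:7]2(c3ccoc3)CCC[C@H:1]12`. The ring atoms are C5, N8 and O9 of the one molecule, and C7 and C1 of the other. The step drawn here, read from left to right, is a 1,3-dipolar cycloaddition of a nitrile oxide to an alkene.

What can you read off the drawing? On the left, C5 carries the bromine and is triply bonded to N8, and N8, with its positive charge, holds O9, with its negative charge. C1 and C7 share the double bond of the carbon ring, and C7 also carries the furan ring. On the right, C5-C1 and O9-C7 are the two new bonds, C1-C7 drops to a single bond, and C5-N8 stands as a double bond.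

So how high is the saddle point between these two ends? And when you say "the barrier", which number do you mean? Let us fix our footing: here the level is ωB97M-V/def2-TZVP//B3LYP-D3(BJ)/def2-SVP in the gas phase, energies are told in electronic energy and a barrier is measured from the separated molecules, save where something else is named. The step faces a barrier that comes to 8.8 kcal/mol above the separated molecules, in electronic energy at ωB97M-V/def2-TZVP//B3LYP-D3(BJ)/def2-SVP in the gas phase.

Does zero-point energy move it? You now read a barrier that comes to 9.2 kcal/mol above the separated molecules, in electronic energy with zero-point energy at ωB97M-V/def2-TZVP//B3LYP-D3(BJ)/def2-SVP in the gas phase. At B3LYP-D3(BJ)/def2-SVP in the gas phase, electronic energy with zero-point energy in place of electronic energy moves the barrier, counted from the separated molecules, by 0.4 kcal/mol: the two values count as about the same.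

What about enthalpy? Here you find a barrier that comes to 8.6 kcal/mol above the separated molecules, in enthalpy at ωB97M-V/def2-TZVP//B3LYP-D3(BJ)/def2-SVP in the gas phase. At B3LYP-D3(BJ)/def2-SVP in the gas phase, enthalpy in place of electronic energy moves the barrier, counted from the separated molecules, by 0.2 kcal/mol: the two values count as about the same.

And free energy, with every vibration treated as harmonic? The step shows a barrier that comes to 21.1 kcal/mol above the separated molecules, in free energy (harmonic, 1 atm) at ωB97M-V/def2-TZVP//B3LYP-D3(BJ)/def2-SVP in the gas phase. At B3LYP-D3(BJ)/def2-SVP in the gas phase, free energy (harmonic, 1 atm) in place of electronic energy raises the barrier, counted from the separated molecules, by 12.3 kcal/mol.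

Now the soft vibrations. Treating low modes after Grimme means that each vibration's entropy lies between that of a harmonic oscillator and that of a free rotor, the softer the vibration the closer to the rotor, while zero-point energy and enthalpy stay harmonic. Treated that way, the step carries a barrier that comes to 21.5 kcal/mol above the separated molecules, in free energy (low modes after Grimme, 1 atm) at ωB97M-V/def2-TZVP//B3LYP-D3(BJ)/def2-SVP in the gas phase. At B3LYP-D3(BJ)/def2-SVP in the gas phase, free energy (low modes after Grimme, 1 atm) in place of electronic energy raises the barrier, counted from the separated molecules, by 12.7 kcal/mol.

The last thing to change here is the standard state. Go over to the other one, and the harmonic treatment gives a barrier that comes to 19.2 kcal/mol above the separated molecules, in free energy (harmonic, 1 M) at ωB97M-V/def2-TZVP//B3LYP-D3(BJ)/def2-SVP in the gas phase. With the low modes after Grimme you arrive at a barrier that comes to 19.7 kcal/mol above the separated molecules, in free energy (low modes after Grimme, 1 M) at ωB97M-V/def2-TZVP//B3LYP-D3(BJ)/def2-SVP in the gas phase. At B3LYP-D3(BJ)/def2-SVP in the gas phase, free energy (low modes after Grimme, 1 M) in place of electronic energy raises the barrier, counted from the separated molecules, by 10.9 kcal/mol.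

Where does the step lead? The step has a -53.4 kcal/mol reaction energy between the minima at the two ends of the path, in electronic energy at ωB97M-V/def2-TZVP//B3LYP-D3(BJ)/def2-SVP in the gas phase. The calculation finds a -42.9 kcal/mol reaction energy between the minima at the two ends of the path, in electronic energy at B3LYP-D3(BJ)/def2-SVP in the gas phase.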